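Two bonds have to form in `ClC=[C:7]=[O:3].CO[C:2](C)=[C:8]=O>>CO[C@@:2]1(C)/[C:7](=C/Cl)[O:3][C:8]1=O`: C2-C7 and C8-O3. None breaks outright; C2-C8 and C7-O3 each drop to a single bond. Both starting molecules are ketenes, and neither carries a formal charge. In `ClC=[C:7]=[O:3]` the central carbon C7 has two neighbours, O3 and the carbon bearing chlorine and hydrogen, with a double bond to each. In `CO[C:2](C)=[C:8]=O` the central carbon C8 likewise has two neighbours, its oxygen and C2, again with a double bond to each, while C2 bears a methoxy group and a methyl group. Counting neighbours tells what each labelled atom has to do. C2 begins with three neighbours and ends with four: the methoxy oxygen, the methyl carbon, C8 and now C7. C7 goes from two neighbours to three, taking on C2. C8 also goes from two to three, taking on O3, and O3 goes from one neighbour to two, with C7 and C8 on either side. Each ketene thus spends one of its two double bonds at the central carbon and keeps the other. The chlorine-bearing molecule spends the one to oxygen and keeps the one to the carbon with chlorine, which ends up outside the ring. The methoxy molecule spends the one to C2 and keeps the one to its oxygen, which also stands outside the ring. In `CO[C@@:2]1(C)/[C:7](=C/Cl)[O:3][C:8]1=O` the atoms C2, C7, O3 and C8 make a ring of four atoms, with C8 bonded back to C2. C8, its outer oxygen and the ring atom O3 make up an ester group inside the ring, so the product is a lactone, and C7 carries the double bond to the chlorine-bearing carbon. C2 is the one saturated ring atom and a stereocentre, with methoxy and methyl as its two groups outside the ring. All four bond changes belong to the same step, and what remains to ask is how high its barrier stands.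

No structure was relaxed in a solvent: each number there rests on single points at the gas-phase geometries and is set against the gas phase; energies are electronic, at B3LYP-D3(BJ)/def2-SVP, the barrier counted from the complex of the two partners; 0.5 kcal/mol or less counts as about the same. The calculation finds a barrier of 12.3 kcal/mol in the gas phase for this step. The conductor-like model lowers the barrier by 5.0 kcal/mol in acetonitrile and lowers it by 2.6 kcal/mol in toluene. SMD lowers the barrier by 5.1 kcal/mol in acetonitrile and lowers it by 2.3 kcal/mol in toluene. Which of the two continuum models is used, the conductor-like one or SMD, moves the barrier by no more than 0.5 kcal/mol for either solvent. By charge is meant the IAO charge. The labelled atoms are C2, C7, O3 and C8 as drawn: C2-C7 and C8-O3 form at them, and C2-C8 and C7-O3 each drop to a single bond. Signs aside, the labelled atoms bear 0.32 e more charge at the transition state than at the reactant end of the path. Take 100 steps computed alike whose labelled atoms bear over 0.10 e more charge, signs aside, at the transition state: acetonitrile in the conductor-like model lowers the barrier in 71 of them, leaves it about the same in 20 and raises it in 9; this step is among the 71 with the lower barrier; in SMD acetonitrile lowers this step's barrier.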